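Reading the groups off `FC(F)(F)[C:4]1=[N:8][C@@H:1](c2ccccc2Cl)[CH2:3]1>>FC(F)(F)[C:4](/[N:8]=[CH:1]/c1ccccc1Cl)=[CH2:3]`: C4 carries the trifluoromethyl group and has no hydrogen, C1 carries an ortho-chlorophenyl group and one hydrogen, and C3, the methylene, carries only its two hydrogens. N8 has no substituent. The two substituted carbons flank N8, and each of them is also bonded to C3. The chlorine sits on the aryl carbon next to the one attached to C1, and the aryl ring carries nothing else. C1 is the one stereocentre on the left of the arrow. Ring count, for my own notes: the starting molecule is a four-membered ring of three carbons and one nitrogen, with one carbon-nitrogen double bond in the ring and single bonds for the rest of it.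

Now the change. C3-C1 breaks, and the ring is gone. C3-C4 rises to a double bond, which leaves C3 as a methylene end on C4. C4-N8 drops to a single bond. N8-C1 rises to a double bond, drawn (E), and C1 now bears its aryl group and its hydrogen on a carbon that is no longer a stereocentre.

The numbers of 32 reactions of our own computing, each, as drawn, a four-electron ring opening of a 1-azetine, stand together on a card (a summary in numbers, counted over reactions of one class) of this reaction's class; without exception they start from a 1-azetine with a methoxy, phenyl or trifluoromethyl group at position 2 and an aryl or hetaryl group at position 4; the card takes, of each reaction, the path that forms the new carbon-nitrogen double bond in the (E) form. At ωB97M-V/def2-TZVP//B3LYP-D3(BJ)/def2-SVP in the gas phase, all energies are electronic; a barrier counts from the minimum at the reactant end of the path. On the card the middle eight tenths of the barriers run from 30.4 kcal/mol to 34.4 kcal/mol, around a median of 31.5 kcal/mol. For a member left out, the estimate by the others' median lies 1.6 kcal/mol from its calculated barrier on the mean; it comes within two kcal/mol for 69% of the members. Estimated from the other members alone, this reaction's barrier is 31.4 kcal/mol. This reaction's own calculation finds a barrier of 31.7 kcal/mol. Of the card's barriers eight in ten fill a range, and this one lies inside it. Estimate and calculation lie 0.3 kcal/mol apart, the estimate too low; on the mean the card errs by 1.6 kcal/mol, so this miss is the smaller. At the saddle point, in eight of ten of the card's reactions C3-C1 measures between 2.09 Å and 2.16 Å; the card's estimate is 2.10 Å, the calculated length 2.10 Å.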